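The bonds to make and break, straight from the drawing: `COC(=O)[N:5]=[N+:2]=[N-:8].FC(F)(F)C[C:1]#[CH:6]>>COC(=O)[n:5]1[n:2][n:8][cH:6][c:1]1CC(F)(F)F`. As drawn, from left to right, this step is a 1,3-dipolar cycloaddition of an azide to an alkyne. Two bonds to make: N5-C1 and N8-C6. Nothing is drawn as breaking outright, but C1-C6 is a triple bond on the left and a ring bond on the right, and N2-N8, the end link of the azide chain, is a ring bond on the right too. On the left stand two molecules. The azide is the chain N5, N2, N8, with a formal plus on N2 and a formal minus on N8. N5 is the end that carries the methyl ester group, bonded through its carbonyl carbon. The other molecule is a terminal alkyne, with C1 and C6 as its two alkyne carbons. C6 has a hydrogen, and C1 has a methylene group that bears a trifluoromethyl group. The product is one neutral molecule, a triazole: a five-membered ring with three nitrogens in a row and two carbons. The ester group and the side chain stand on adjacent ring atoms, and C6 is the one ring carbon with a hydrogen.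

A reaction energy is the difference between the separate, relaxed molecules of the two sides; both levels are run on one set of geometries, from B3LYP-D3(BJ)/def2-SVP; electronic energies in the gas phase are used throughout. This step's reaction energy is -62.1 kcal/mol at B3LYP/def2-SVP and -68.7 kcal/mol at B3LYP-D3(BJ)/def2-SVP: the reaction energy shifts by -6.6 kcal/mol. Over 427 counted steps of this class, the shift has its median at -6.7 kcal/mol; -8.2 kcal/mol to -5.3 kcal/mol holds eight of ten; this step is among those counted and lies inside that span. On a further step of the class, its reaction energy at B3LYP/def2-SVP less 6.7 kcal/mol stands for the one at B3LYP-D3(BJ)/def2-SVP; the margin is 1.5 kcal/mol, as far as that span reaches from the median; that margin is on the change of level alone. Worked on this step, -62.1 kcal/mol less 6.7 kcal/mol makes -68.8 kcal/mol, against -68.7 kcal/mol at B3LYP-D3(BJ)/def2-SVP; the difference, 0.1 kcal/mol, is inside the margin.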